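In `CO[C:5](=[O:7])[N-:4][N+:8]#[C:2]C#N>>CO[c:5]1[o:7][c:2](C#N)[n:8][n:4]1`, a cyano group sits on C2, and a methoxy group sits on C5, next to the carbonyl oxygen O7. The reactant is a nitrile imine with a methoxycarbonyl group on its end nitrogen: C2 is triply bonded to N8, which bears a formal positive charge, and N8 is joined to N4, which bears a formal negative charge. N4 is bonded to C5. The five atoms C2, N8, N4, C5 and O7 make an open chain, with C2 at one end and O7 at the other. The reaction joins these two ends: the C2-O7 bond forms. In the same step, C5-O7 drops to a single bond, N4-C5 rises to a double bond, C2-N8 goes from a triple to a double bond, and both formal charges are gone. The product is an oxadiazole, whose new ring has five atoms.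

We have computed 31 reactions of this reaction's class ourselves and counted them into a card (a summary in numbers, counted over reactions of one class); as drawn, each of them is a ring closure of an N-acyl nitrile imine to a 1,3,4-oxadiazole; they all start from a nitrile imine with a methoxycarbonyl group on the end nitrogen and a carbon group on the nitrile carbon. All energies here are electronic, at ωB97M-V/def2-TZVP//B3LYP-D3(BJ)/def2-SVP in the gas phase, and a barrier is measured from the minimum at the reactant end of the path. Eight of ten barriers of the card lie between 6.4 kcal/mol and 7.9 kcal/mol; the median is 7.0 kcal/mol. The card checks itself: one member is left out and estimated by the median of the rest, and so each in turn; the mean miss is 0.6 kcal/mol, and for 90% of the members the estimate comes within two kcal/mol. Estimated from the other members alone, this reaction's barrier is 7.0 kcal/mol. The barrier that the calculation finds for this reaction is 10.2 kcal/mol. This reaction's barrier falls over the upper end of the span of eight of ten of the card's barriers. At 3.2 kcal/mol too low, the estimate's miss is larger than the card's mean error of 0.6 kcal/mol. At the saddle point, for C2-O7 the card's middle eight tenths run from 2.17 Å to 2.24 Å, the card's estimate is 2.23 Å, the calculated length 2.15 Å.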